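`COC(=O)C[N+:9](=[CH2:6])[O-:4].N#Cc1cccc([C:8]#[CH:1])c1`

The ring to keep an eye on has five atoms: C6, N9 and O4 from one partner, C8 and C1 from the other. The step as drawn is `COC(=O)C[N+:9](=[CH2:6])[O-:4].N#Cc1cccc([C:8]#[CH:1])c1>>COC(=O)C[N:9]1[CH2:6][C:8](c2cccc(C#N)c2)=[CH:1][O:4]1`. The step drawn here, read from left to right, is a 1,3-dipolar cycloaddition of a nitrone to an alkyne.

In the nitrone `[CH2:6]=[N+:9]([O-:4])CC(=O)OC`, C6 is a bare methylene end double-bonded to N9. N9 carries a formal plus charge, and O4, attached to N9, carries a formal minus charge. The third group on N9 is a methylene leading to the methyl ester group. The alkyne `[CH:1]#[C:8]c1cccc(C#N)c1` has a terminal carbon, C1, with its hydrogen, and an inner carbon, C8, attached to a benzene ring. A cyano group stands on that ring, meta to the alkyne. In the product `COC(=O)C[N:9]1[CH2:6][C:8](c2cccc(C#N)c2)=[CH:1][O:4]1`, the five atoms are closed into a ring in the order N9, C6, C8, C1, O4, with the aryl ring on C8 and the ester side chain on N9. The formal charges are gone.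

Reading the drawing bond by bond, C6-C8 forms and O4-C1 forms. C6-N9 drops to a single bond. The triple bond between C8 and C1 is drawn as a double bond in the ring. So C6 ends up joined to the carbon that bears the aryl ring, and O4 to the carbon that bears the hydrogen.

Two conventions for what comes next. By bond order is meant the Wiberg bond order in the IAO basis. Unless something else is named, an energy here is an electronic energy at B3LYP-D3(BJ)/def2-SVP in the gas phase and a barrier is counted from the complex of the two partners.

With two new bonds to make in one ring, my opening concern is how they share the work. Do C6-C8 and O4-C1 change one after the other, or together? Along the path C6-C8 and O4-C1 change together.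

On the climb, look at the pairs C6 and C8, and O4 and C1: 25% into the stretch of the path in which the bonds change, the electronic energy at B3LYP-D3(BJ)/def2-SVP in the gas phase stands at 12.5 kcal/mol above the complex of the two partners; C6-C8 is 2.47 Å long (bond order 0.15), O4-C1 is 2.19 Å long (0.19).

Where does the transition state lie on this stretch? 40% of the stretch of the path in which the bonds change lies before the transition state. How far have the bond changes come there? Judged by how far the bond changes have come at the transition state, 31% on average (under 40% early, over 60% late), the transition state is early; the per cent of the stretch says where it lies on the way, which is another measure. And which of the two new bonds has come further? At the transition state, O4-C1 and C6-C8 are about equally far along. How high is the saddle point? The climb comes out as a 14.7 kcal/mol barrier in electronic energy above the complex of the two partners at B3LYP-D3(BJ)/def2-SVP in the gas phase, next to a 17.3 kcal/mol barrier in electronic energy above the complex of the two partners at ωB97M-V/def2-TZVP//B3LYP-D3(BJ)/def2-SVP in the gas phase.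

Beyond the saddle point, the same two pairs again, C6 and C8, O4 and C1: 98% into the stretch of the path in which the bonds change, the electronic energy at B3LYP-D3(BJ)/def2-SVP in the gas phase stands at 33.1 kcal/mol below the complex of the two partners; C6-C8 is 1.60 Å long (bond order 0.94), O4-C1 is 1.43 Å long (1.01).

The point at 98% of that stretch is not the path's end: its energy stands 11.0 kcal/mol above the minimum at the product end of the path. The step comes out with a reaction energy of -44.1 kcal/mol in electronic energy between the minima at the two ends of the path at B3LYP-D3(BJ)/def2-SVP in the gas phase.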